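Two bonds have to break in `C[n:5]1[n:8][n:9][c:4](-c2ccc(-c3c(F)c(F)c(F)c(F)c3F)cc2)[n:7]1>>C[N-:5][N+:7]#[C:4]c1ccc(-c2c(F)c(F)c(F)c(F)c2F)cc1.[N:8]#[N:9]`, C4-N9 and N5-N8, and no bond between atoms that were apart has to be made. The reactant is a neutral molecule built on a five-membered ring of four nitrogen atoms and one carbon atom. Walking round this ring gives N5, N8, N9, C4 and N7, with N7 closing back onto N5. The reacting atoms N5 and C4 are the two ring atoms that bear substituents. N5 bears a methyl group and has N7 and N8 as its ring neighbours. C4 stands between N7 and N9 and bears a benzene ring. The position para to C4 on that benzene ring carries a pentafluorophenyl group, a second benzene ring with fluorine on all five free positions. N7, N8 and N9 bear no substituent. With both bonds gone, the ring is open and the reaction gives two molecules. N8 and N9 leave as dinitrogen, joined by a new triple bond. The other product is a neutral open chain in which C4 and N7 are joined by a triple bond, N7 bears a positive formal charge and N5, now with two bonds, bears a negative formal charge. For this reaction's class there is a card (a summary in numbers, counted over reactions of one class), made from 49 reactions that we computed ourselves; as drawn, each is a loss of dinitrogen from a 2-substituted tetrazole to a nitrile imine; all of them start from a 2,5-disubstituted tetrazole; in all they have 18 to 23 non-hydrogen atoms. The level is ωB97M-V/def2-TZVP//B3LYP-D3(BJ)/def2-SVP in the gas phase, the energies are electronic, and a barrier counts from the minimum at the reactant end of the path. The barriers on the card centre on a median of 46.6 kcal/mol and, for eight of ten, stay between 44.8 kcal/mol and 52.0 kcal/mol. Tried on its own members, each left out in turn, the median of the others misses the calculated barrier by 1.6 kcal/mol on the mean; 76% of these estimates lie within two kcal/mol. Without this reaction in the count the card's median, its estimate, is 46.6 kcal/mol. The calculation on this reaction itself puts the barrier at 52.4 kcal/mol. Of the card's barriers eight in ten fill a range, and this one lies over its upper end. By 5.8 kcal/mol the estimate is too low: a miss larger than the card's mean error, 1.6 kcal/mol. At the saddle point, for C4-N9 eight of ten of the card's reactions have 1.77 Å to 1.83 Å, the card estimates 1.78 Å, and the calculation gives 1.83 Å; for N5-N8 eight of ten of the card's reactions have 2.16 Å to 2.34 Å, the card estimates 2.21 Å, and the calculation gives 2.17 Å.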